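Let us begin with what the forecaster has in front of it: the structures, the bonds that change, the level, the medium and the question being asked. It has no number of the calculation, and neither do we yet, so we start by drawing the step on the board: `CCC[C:8]1=[C:3](C(F)(F)F)[N:5](C)[C:1](=[O:7])[C:6]1=O>>CCC[C:8](/[C:3](C(F)(F)F)=[N:5]/C)=[C:6]=O.[C-:1]#[O+:7]`.

As drawn, from left to right, this step is a loss of carbon monoxide from a pyrrole-2,3-dione to an imidoylketene.

What can we read off the drawing? The reactant holds a five-membered ring. Going round it, we meet N5 with its methyl group, then the carbonyl carbon C1 with its oxygen O7, then the second carbonyl carbon C6, then C8 with the propyl group, and then C3 with the trifluoromethyl group, which closes back to N5. As drawn, C8 and C3 share a double bond. Two bonds break, N5-C1 and C1-C6, and C1 leaves with O7 as carbon monoxide. On the right-hand side, C6-C8 rises to a double bond, N5-C3 rises to a double bond, C1-O7 rises to a triple bond, and C8-C3 drops to a single bond.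

Now we follow the forecaster's reasoning. The forecaster expected C1-C6 to be long and weak between its two carbonyl carbons, and it expected that bond to stretch furthest. As an amide bond, N5-C1 should resist stretching, and it should lengthen only modestly. The forecaster reasoned that a conjugated product and stable carbon monoxide should keep the reaction only mildly endothermic, so the transition state should sit central. The forecaster reasoned that two sigma bonds must break while only pi character forms, and that this price should set the barrier.

With that on the board, we turn to the calculation. Before we write down any energy, we need the convention: the level is ωB97M-V/def2-TZVP//B3LYP-D3(BJ)/def2-SVP in the gas phase, the energies are given in electronic energy and a barrier is counted from the reactant at its lowest located minimum, unless something else is named. For the two ends of the path, the calculation gives a 30.3 kcal/mol reaction energy between the separate, relaxed molecules of the two sides, in electronic energy at ωB97M-V/def2-TZVP//B3LYP-D3(BJ)/def2-SVP in the gas phase. At this level, the reaction is more endothermic than the forecaster expected. For the height of the step, we have a barrier of 48.8 kcal/mol above the reactant at its lowest located minimum, in electronic energy at ωB97M-V/def2-TZVP//B3LYP-D3(BJ)/def2-SVP in the gas phase. The blind forecast of 35.0 kcal/mol for the barrier in electronic energy above the reactant at its lowest located minimum at ωB97M-V/def2-TZVP//B3LYP-D3(BJ)/def2-SVP in the gas phase turned out 13.8 kcal/mol too low.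

Let us go to the atom that leaves the ring and look at its two ring bonds. Take N5-C1: the optimised structures have N5-C1 measuring 1.39 Å at the reactant end of the path and N5-C1 measuring 2.13 Å at the transition state. The forecast of 1.72 Å for N5-C1 turned out 0.41 Å too short.

The other ring bond of C1 comes next, and along the path we find C1-C6 measuring 1.56 Å at the reactant end of the path and C1-C6 measuring 2.29 Å at the transition state. The forecast of 2.15 Å for C1-C6 turned out 0.14 Å too short, which counts as a hit.

We turn now to the electronic side of these structures, where the bond orders are of Wiberg's kind, in the IAO basis and the charges are IAO charges, at B3LYP-D3(BJ)/def2-SVP. The two breaking bonds show a bond order of 0.29 for N5-C1 at the transition state and a bond order of 0.22 for C1-C6. Around them, the calculation has a bond order of 1.71 for N5-C3 and a bond order of 1.15 for C8-C3. The remaining two bonds on our list show a bond order of 2.34 for C1-O7 and a bond order of 1.48 for C6-C8.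

What about the charges on the three atoms that lose a ring bond? N5 carries -0.16 e on N5 at the reactant end of the path and -0.22 e on N5 at the transition state. C1 carries 0.37 e on C1 at the reactant end of the path and 0.18 e on C1 at the transition state. C6 carries 0.31 e on C6 at the reactant end of the path and 0.44 e on C6 at the transition state.

That leaves the question of where on the path the transition state stands, so we put the bond orders on a scale from reactant to product. N5-C1 has covered 76% of the way to its product bond order, and C1-C6 has covered 74% of the way to its product bond order. The two breaking bonds have made 75% of their change in bond order on average. The path runs in one stage. The blind forecast that the transition state would be central does not hold: the transition state is late.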